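In this review's one case, the groups around the reacting atoms can be read straight off the structures. In `C[C:6]([CH3:7])=[CH:10][N-:8][N+:2]#[C:9]C1CCCC1`, C9 carries a cyclopentyl group and is triply bonded to N2, which bears the formal positive charge. N2 is bonded to N8, which bears the formal negative charge. N8 is bonded to C10, and C10 is doubly bonded to C6, a carbon with two methyl groups. One of these methyl groups is C7, and H7 is one of its hydrogens. The step as drawn is `C[C:6]([CH3:7])=[CH:10][N-:8][N+:2]#[C:9]C1CCCC1>>C[C:6](=[CH2:7])/[CH:10]=[N:8]\[N:2]=[CH:9]\C1CCCC1`.

The H7-C9 bond forms and the H7-C7 bond breaks. C7-C6 rises to a double bond, C10-N8 rises to a double bond and C6-C10 drops to a single bond. N2-C9 is drawn triple on the left and double on the right.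

As drawn, from left to right, this step is a [1,6] shift of hydrogen from a methyl group, cis to the dipole on the far carbon of the vinyl group, to the nitrile carbon of an N-vinyl nitrile imine, giving an azine. This shift is one of two rival steps of this nitrile imine, and this calculation does not show it to beat the other, ring closure to a 4H-pyrazole.

How high is the saddle point of this step? In which kind of energy is that height stated, and from which starting point is it counted?

For what comes next, unless something else is named, an energy here is an electronic energy at ωB97M-V/def2-TZVP on geometries from B3LYP-D3(BJ)/def2-SVP in the gas phase and a barrier is counted from the reactant at its lowest located minimum. The transfer of H7 from C7 to C9 meets a barrier of 28.0 kcal/mol above the reactant at its lowest located minimum, in electronic energy at ωB97M-V/def2-TZVP//B3LYP-D3(BJ)/def2-SVP in the gas phase.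

The ladder of energy kinds begins from that bare value. Its next rung is a barrier of 25.0 kcal/mol above the reactant at its lowest located minimum, in electronic energy with zero-point energy at ωB97M-V/def2-TZVP//B3LYP-D3(BJ)/def2-SVP in the gas phase. The thermal terms then bring a barrier of 24.4 kcal/mol above the reactant at its lowest located minimum, in enthalpy at ωB97M-V/def2-TZVP//B3LYP-D3(BJ)/def2-SVP in the gas phase.

The free energy of activation is the difference in free energy between the transition state and the reactant, the quantity that enters the rate constant in transition state theory. For the present shift, the calculation has a barrier of 25.7 kcal/mol above the reactant at its lowest located minimum, in free energy (harmonic, 1 atm) at ωB97M-V/def2-TZVP//B3LYP-D3(BJ)/def2-SVP in the gas phase. A different handling of the low modes gives a barrier of 25.7 kcal/mol above the reactant at its lowest located minimum, in free energy (low modes after Grimme, 1 atm) at ωB97M-V/def2-TZVP//B3LYP-D3(BJ)/def2-SVP in the gas phase. The change of standard state comes next, with a barrier of 25.7 kcal/mol above the reactant at its lowest located minimum, in free energy (low modes after Grimme, 1 M) at ωB97M-V/def2-TZVP//B3LYP-D3(BJ)/def2-SVP in the gas phase. Its harmonic counterpart is a barrier of 25.7 kcal/mol above the reactant at its lowest located minimum, in free energy (harmonic, 1 M) at ωB97M-V/def2-TZVP//B3LYP-D3(BJ)/def2-SVP in the gas phase.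

From where else can the count begin? This step has one reactant molecule, and the path has a minimum of its own at the reactant end. Counted from that point, the shift shows a barrier of 22.1 kcal/mol above the minimum at the reactant end of the path, in electronic energy at ωB97M-V/def2-TZVP//B3LYP-D3(BJ)/def2-SVP in the gas phase.

Where does the step lead? The path ends at the azine `C=C(C)/C=N\N=C\C1CCCC1`. The step has a -28.7 kcal/mol reaction energy between the minima at the two ends of the path, in electronic energy at ωB97M-V/def2-TZVP//B3LYP-D3(BJ)/def2-SVP in the gas phase. The step shows a -22.8 kcal/mol reaction energy between the minima at the two ends of the path, in electronic energy at B3LYP-D3(BJ)/def2-SVP in the gas phase.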